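`Fc1ccc([C:2]#[N+:8][O-:9])cc1.C/[CH:1]=[CH:7]/C`

Start with the ring of reacting atoms, which at the saddle point has five members: C2, N8 and O9 from one molecule, C1 and C7 from the other. The whole step, as drawn: `Fc1ccc([C:2]#[N+:8][O-:9])cc1.C/[CH:1]=[CH:7]/C>>C[C@@H:1]1[C:2](c2ccc(F)cc2)=[N:8][O:9][C@H:7]1C`. As drawn, from left to right, this step is a 1,3-dipolar cycloaddition of a nitrile oxide to an alkene.

Note to self: go through the left side atom by atom. In the nitrile oxide, C2 is triply bonded to N8, and N8 is singly bonded to O9. N8 carries a formal plus charge and O9 a formal minus charge. C2 has one substituent, a phenyl ring with a fluorine para to the point where the ring joins C2. N8 and O9 bear no substituents at all, so the aryl group is the one group on this reacting chain.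

The alkene is a four-carbon chain with the double bond C1-C7 in the middle, drawn trans. C1 bears one methyl group and one hydrogen, and C7 bears the same pair. The two alkene ends carry identical groups, so swapping which carbon meets C2 gives the same connectivity.

Now the bonds. Two bonds form: C2-C1 is a new bond at the carbon end of the nitrile oxide, and O9-C7 is a new bond at its oxygen end. C1-C7 drops to a single bond. C2-N8 is drawn triple on the left of the arrow and double on the right. O9-N8 is drawn single on both sides of the arrow, so the drawing alone shows nothing happening to it.

Check the product by walking round its ring: C2 to C1, C1 to C7, C7 to O9, O9 to N8, N8 back to C2. The formal charges on N8 and O9 are gone from the drawing on the right. C2 keeps its aryl group and now has C1 as a neighbour, with a double bond to N8. C1 has four different neighbours: C2, C7, its methyl group and its hydrogen. C7 also has four: O9, C1, its methyl group and its hydrogen. Both carbons are drawn as stereocentres, and each methyl group stays on the carbon that held it in the alkene.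

A bond's progress is the share made of its change in Wiberg bond order from end to end of the path; the energies, electronic, in the gas phase, at B3LYP-D3(BJ)/def2-SVP, count from the complex of the two partners. The step has a barrier of 16.0 kcal/mol and a reaction energy of -38.2 kcal/mol. At the saddle point C2-C1 measures 2.23 Å (bond order 0.29) and O9-C7 measures 2.36 Å (bond order 0.20). 26%: so far, on the mean, the two forming bonds have come at the saddle point; over 1,461 steps of the class, computed alike, the median is 26%, and the middle eight tenths run from 21% to 31%: this step lies inside that span. Cut in two at their median reaction energy, -34.6 kcal/mol, these steps part so: the more downhill half has its saddle points at a median of 24%, the other half at 29%: in this class the bonds have come less far at the saddle points of the more downhill steps; this step is of the more downhill half. Three classes, computed alike and ordered by their median reaction energies, each with that median and, behind it, the median of how far the bonds have come at its saddle points: this step's class, 1,461 steps: -34.6 kcal/mol, 26%; a cycloreversion of a primary ozonide to a carbonyl oxide and a carbonyl compound, 32 steps: -10.1 kcal/mol, 54%; an electrocyclic ring opening of a cyclobutenone to a vinylketene, 632 steps: -1.5 kcal/mol, 59%. Eight of ten or more of the steps of this step's class keep within 5 points of its median; allow for as much on a next step of the class; less far the more downhill that next step is. This step's reaction energy is better taken from ωB97M-V/def2-TZVP, which on the same geometries gives -46.6 kcal/mol. At ωB97M-V/def2-TZVP the median reaction energy for this step's class would be about -45 kcal/mol in place of -34.6 kcal/mol.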